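Which bonds change in the step `C[C:9](=[O:3])[SiH2:6]c1cccc(F)c1>>C[C:9][O:3][SiH2:6]c1cccc(F)c1`, and what sits at the reacting atoms on each side? The bond Si6-O3 has to be made and the bond Si6-C9 has to be broken. As drawn, from left to right, this step is a 1,2-shift of silicon from carbon to oxygen in an acylsilane. On the left stands one neutral molecule, an acylsilane in which C9 and O3 make up a carbonyl group. C9 carries three neighbours: O3 through a double bond, the carbon of a methyl group, and Si6. O3 has C9 as its one neighbour. Si6 carries four neighbours: C9, two hydrogens and a carbon of a six-membered phenyl ring. That ring bears a fluorine atom meta to the carbon bound to Si6. On the right stands a neutral isomer, drawn as a chain that runs from the methyl carbon through C9 and O3 to Si6. C9-O3 drops to a single bond. C9 has two neighbours as drawn, the methyl carbon and O3, and carries no hydrogen. O3 bridges C9 and Si6, and Si6 has O3 as its fourth neighbour where C9 stood on the left. Each reaction energy is taken between the reactant and the product, each at its lowest located minimum; one set of geometries, optimised at B3LYP-D3(BJ)/def2-SVP, serves both levels; the energies are electronic, in the gas phase. At B3LYP-D3(BJ)/def2-SVP this step's reaction energy is 34.2 kcal/mol; at B3LYP-D3(BJ)/def2-TZVP it is 30.5 kcal/mol; that is a shift of -3.7 kcal/mol. Among the 105 steps counted for this class, the median shift is -3.7 kcal/mol and eight of ten fall between -4.2 kcal/mol and -3.3 kcal/mol; this step is among those counted and lies inside that span. As to a further step of the class, the reaction energy at B3LYP-D3(BJ)/def2-TZVP is estimated as the one at B3LYP-D3(BJ)/def2-SVP less 3.7 kcal/mol, allowing 0.5 kcal/mol, that span's farthest reach from its median; it is the shift's spread that the margin measures: how near either level comes to the true value is another matter. Worked on this step, 34.2 kcal/mol less 3.7 kcal/mol makes 30.5 kcal/mol: the value at B3LYP-D3(BJ)/def2-TZVP, to the tenth.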